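`CCC(=O)c1c[c:5]([O:10][CH2:11][CH:6]=[CH2:7])[cH:3][cH:1][cH:9]1`

Look first at what sits around the reacting atoms, and you will see most of the story. Ring carbon C5 carries the ether oxygen O10, and O10 carries the allyl chain C11, C6, C7. C3, a ring neighbour of C5, still has its hydrogen. A propanoyl group sits on the ring carbon next to C9, meta to C5. Here is the step as drawn: `CCC(=O)c1c[c:5]([O:10][CH2:11][CH:6]=[CH2:7])[cH:3][cH:1][cH:9]1>>CCC(=O)C1=C[C:5](=[O:10])[C@@H:3]([CH2:7][CH:6]=[CH2:11])[CH:1]=[CH:9]1`. The step drawn here, read from left to right, is a Claisen-type [3,3]-sigmatropic rearrangement of an allyl vinyl or allyl aryl ether, sulfide or amine.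

Which bonds must change? C3-C7 forms and O10-C11 breaks. C5-O10 rises to a double bond, and so does C11-C6, while C6-C7 drops to a single bond. In the ring, C3-C1 drops to a single bond and C1-C9 rises to a double bond. At the saddle point, C3, C5, O10, C11, C6 and C7 form a six-membered ring in a boat shape.

How high should the climb be, judging from the structures alone? The forecaster reasoned that a boat would cost energy compared with a chair. It thought the acyl group would slightly slow the attack of the allyl end on C3. And where should the step end? The forecaster argued that the ring would give up its intact benzene system for a carbon-oxygen double bond and a new carbon-carbon bond. It expected the product to lie above the reactant. It thought the ketone's cross-conjugation would give the product some extra stabilisation.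

So what do we mean by the barrier? What follows is electronic energy at ωB97M-V/def2-TZVP on geometries from B3LYP-D3(BJ)/def2-SVP in the gas phase wherever nothing else is named, with each barrier counted from the reactant at its lowest located minimum. For this saddle point, the calculation gives a 45.7 kcal/mol barrier in electronic energy above the reactant at its lowest located minimum at ωB97M-V/def2-TZVP//B3LYP-D3(BJ)/def2-SVP in the gas phase. The blind forecast of 38.0 kcal/mol for the barrier in electronic energy above the reactant at its lowest located minimum at ωB97M-V/def2-TZVP//B3LYP-D3(BJ)/def2-SVP in the gas phase lies 7.7 kcal/mol under the calculated value.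

Does the count depend on where it starts? Take the minimum at the reactant end of the path as your zero, and you get a 44.7 kcal/mol barrier in electronic energy above the minimum at the reactant end of the path at ωB97M-V/def2-TZVP//B3LYP-D3(BJ)/def2-SVP in the gas phase.

Now keep the geometries and change the level. On the geometries optimised at B3LYP-D3(BJ)/def2-SVP, the saddle point's and those of the minima on both sides, the barrier in electronic energy above the reactant at its lowest located minimum in the gas phase comes to 38.8 kcal/mol at B3LYP-D3(BJ)/def2-SVP, 47.6 kcal/mol at M06-2X/6-31G(d), 42.5 kcal/mol at PBE0-D3(BJ)/def2-SVP and 45.7 kcal/mol at ωB97M-V/def2-TZVP. How far do the others sit from the geometry's own level? Going from B3LYP-D3(BJ)/def2-SVP to M06-2X/6-31G(d)//B3LYP-D3(BJ)/def2-SVP, in electronic energy in the gas phase, raises the barrier, counted from the reactant at its lowest located minimum, by 8.8 kcal/mol. Likewise, going from B3LYP-D3(BJ)/def2-SVP to PBE0-D3(BJ)/def2-SVP//B3LYP-D3(BJ)/def2-SVP, in electronic energy in the gas phase, raises the barrier, counted from the reactant at its lowest located minimum, by 3.7 kcal/mol.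

Last comes the medium, and you can take one solvent at a time. Going from the gas phase to a conductor-like polarizable continuum model of acetonitrile at B3LYP-D3(BJ)/def2-SVP, in electronic energy, lowers the barrier, counted from the reactant at its lowest located minimum, by 2.2 kcal/mol. Similarly, going from the gas phase to the SMD (solvation model based on density) continuum model of acetonitrile at B3LYP-D3(BJ)/def2-SVP, in electronic energy, lowers the barrier, counted from the reactant at its lowest located minimum, by 1.8 kcal/mol. For the second solvent, going from the gas phase to a conductor-like polarizable continuum model of toluene at B3LYP-D3(BJ)/def2-SVP, in electronic energy, lowers the barrier, counted from the reactant at its lowest located minimum, by 1.2 kcal/mol. With the other model, going from the gas phase to the SMD (solvation model based on density) continuum model of toluene at B3LYP-D3(BJ)/def2-SVP, in electronic energy, moves the barrier, counted from the reactant at its lowest located minimum, by 0.9 kcal/mol, which counts as about the same.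

Where does the step lead you?

The path ends with a reaction energy in electronic energy between the minima at the two ends of the path at B3LYP-D3(BJ)/def2-SVP in the gas phase that comes to 12.8 kcal/mol. The calculation also shows a reaction energy in electronic energy between the minima at the two ends of the path at ωB97M-V/def2-TZVP//B3LYP-D3(BJ)/def2-SVP in the gas phase that comes to 11.2 kcal/mol. The separate molecules give a reaction energy in electronic energy between the separate, relaxed molecules of the two sides at ωB97M-V/def2-TZVP//B3LYP-D3(BJ)/def2-SVP in the gas phase that comes to 10.5 kcal/mol. The blind forecast of 6.0 kcal/mol for the reaction energy in electronic energy between the separate, relaxed molecules of the two sides at ωB97M-V/def2-TZVP//B3LYP-D3(BJ)/def2-SVP in the gas phase lies 4.5 kcal/mol under the calculated value.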